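`C[C@@H:9]1[CH:1]=[C:5](C(F)(F)F)[CH2:7][S:8]1(=O)=O>>C/[CH:9]=[CH:1]/[C:5](C(F)(F)F)=[CH2:7].O=[S:8]=O`

`C[C@H:9]1[CH:1]=[C:5](C2CCC2)[CH2:7][S:8]1(=O)=O>>C/[CH:9]=[CH:1]/[C:5](C1CCC1)=[CH2:7].O=[S:8]=O`

The two reactions shown share their class: either one, taken from left to right as drawn, is a cheletropic loss of sulfur dioxide from a 3-sulfolene to a diene.

Apart from the opposite configuration drawn at C9, which does not affect the energies, the one change between the two structures is the group on C5: a trifluoromethyl group in the trifluoromethyl member, a cyclobutyl group in the cyclobutyl member. On the left of each arrow stands one molecule, a five-membered ring of C9, C1, C5, C7 and S8. On the right stand two molecules: an open-chain diene, and sulfur dioxide, which carries S8 away from the carbons. For both members the bonds that are gone are C9-S8 and C7-S8, the two ring bonds to sulfur. The right-hand side has no link between atoms that stood apart on the left. C9-C1 rises to a double bond, C5-C7 rises to a double bond, and C1-C5 drops to a single bond. So the group stands on an atom whose bonds change. On the left, C5 is a ring atom with no bond to S8, and C7 lies between them, which puts the group next to an atom that has a bond to sulfur. On the right, the group is on the same C5, the inner diene carbon between C1 and the methylene end C7.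

Structures are not part of the comparison: reactants and products are the gas-phase ones in both media; for both members the reaction energy is taken between the separate, relaxed molecules of the two sides, right-hand side less left-hand side; a difference of 1.0 kcal/mol or less is too close to call; above that, the lower reaction energy is the more negative or less positive one; the reaction energies compared are electronic ones, from the single level B3LYP-D3(BJ)/def2-SVP.

Taken in the gas phase, the reaction energy is 7.5 kcal/mol in the trifluoromethyl member's case and 10.0 kcal/mol in the cyclobutyl member's: the trifluoromethyl member is lower in reaction energy by 2.5 kcal/mol.

In a conductor-like polarizable continuum model of toluene the reaction energy of the trifluoromethyl member is 9.2 kcal/mol and that of the cyclobutyl member 11.8 kcal/mol; the two differ by 2.6 kcal/mol, with the trifluoromethyl member the lower.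

The difference, the cyclobutyl member's reaction energy less the trifluoromethyl member's, is itself a reaction energy: that of a formal exchange, the cyclobutyl member's reaction run forwards and the trifluoromethyl member's run backwards.

The shifts from the gas phase to the conductor-like model of toluene are +1.7 kcal/mol (the trifluoromethyl member) and +1.8 kcal/mol (the cyclobutyl member); with its sign, the difference is +2.5 kcal/mol before and +2.6 kcal/mol after the change, 0.1 kcal/mol apart.

For this class the count runs over 365 pairs, which draw on 285 reactions: 0.2 kcal/mol is the median size of a difference's change, 1.7 kcal/mol that of a reaction energy's shift; in eight pairs out of ten the change is 0.5 kcal/mol or less; a lower member is named in the gas phase in 269 pairs; in the conductor-like model of toluene that member stays lower in 262, gives way in none, and the call is too close in 7; that count includes this pair.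

In the case of one more pair from this class, take the difference in the conductor-like model of toluene to be its value in the gas phase: within 0.5 kcal/mol of that value eight times out of ten; of the 269 ranked pairs the ranking survives in 262; single reaction energies are shifted at least twice as much, 1.7 kcal/mol against 0.2 kcal/mol in the median; the counts compare one setting with the other and give no verdict on the continuum model.

Held against that rule, this pair's difference changes by 0.1 kcal/mol, within the rule's 0.5 kcal/mol; the ranking is the same both times: the trifluoromethyl member lies lower in the gas phase and in the conductor-like model of toluene.

How often such an estimate holds was counted on some computed cases of the class; for further cases it may hold less often.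

The gas-phase reaction energies are better taken from ωB97M-V/def2-TZVP, which on the same geometries gives +16.4 kcal/mol for the trifluoromethyl member and +18.8 kcal/mol for the cyclobutyl member.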